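Let us start with what stands on the board, `C1CC1[C@H:7]([O:4][CH:5]=[CH2:1])[CH:6]=[CH2:8]`. C7 carries three things: a cyclopropyl ring, the ether oxygen O4, and the vinyl group made of C6 and C8. On the other side of O4 sits a second vinyl unit, C5 and its methylene end C1. The chain of reacting atoms runs C1, C5, O4, C7, C6, C8, and at the transition state they form a ring of six atoms, in the boat shape.

Now we read the product, `C1CC1/[CH:7]=[CH:6]\[CH2:8][CH2:1][CH:5]=[O:4]`. C1-C8 forms. O4-C7 breaks. C5-O4 rises to a double bond, and we have an aldehyde. C7-C6 rises to a double bond, now next to the cyclopropyl ring. C1-C5 drops to a single bond. C6-C8 drops to a single bond. The cyclopropyl ring is drawn unchanged on both sides.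

How high is the saddle point, and what do we mean when we say so? Which kind of energy, and counted from where? Our convention is this: unless something else is named, an energy here is an electronic energy at ωB97M-V/def2-TZVP on geometries from B3LYP-D3(BJ)/def2-SVP in the gas phase, and a barrier is counted from the reactant at its lowest located minimum.

In that convention the calculation finds a 36.2 kcal/mol barrier in electronic energy above the reactant at its lowest located minimum at ωB97M-V/def2-TZVP//B3LYP-D3(BJ)/def2-SVP in the gas phase.

What happens as we walk through the kinds of energy? Zero-point energy is the vibrational energy that a molecule keeps even in its lowest vibrational state. For that correction, going from electronic energy to electronic energy with zero-point energy at B3LYP-D3(BJ)/def2-SVP in the gas phase lowers the barrier, counted from the reactant at its lowest located minimum, by 1.5 kcal/mol. With the correction carried over, we write down a 34.7 kcal/mol barrier in electronic energy with zero-point energy above the reactant at its lowest located minimum at ωB97M-V/def2-TZVP//B3LYP-D3(BJ)/def2-SVP in the gas phase. Next on the board is the enthalpy, where the computed value is a 34.5 kcal/mol barrier in enthalpy above the reactant at its lowest located minimum at ωB97M-V/def2-TZVP//B3LYP-D3(BJ)/def2-SVP in the gas phase. Then the free energy: going from electronic energy to free energy (harmonic, 1 atm) at B3LYP-D3(BJ)/def2-SVP in the gas phase moves the barrier, counted from the reactant at its lowest located minimum, by 1.0 kcal/mol, which counts as about the same. The corresponding entry is a 35.3 kcal/mol barrier in free energy (harmonic, 1 atm) above the reactant at its lowest located minimum at ωB97M-V/def2-TZVP//B3LYP-D3(BJ)/def2-SVP in the gas phase. With the other standard state we get a 35.3 kcal/mol barrier in free energy (harmonic, 1 M) above the reactant at its lowest located minimum at ωB97M-V/def2-TZVP//B3LYP-D3(BJ)/def2-SVP in the gas phase.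

And from where do we count? The path from the saddle point ends in a reactant minimum of its own, and from that starting point the climb comes out as a 34.2 kcal/mol barrier in electronic energy above the minimum at the reactant end of the path at ωB97M-V/def2-TZVP//B3LYP-D3(BJ)/def2-SVP in the gas phase.

One entry remains, the treatment of the low modes, and for it the optimised structures yield a 35.2 kcal/mol barrier in free energy (low modes after Grimme, 1 atm) above the reactant at its lowest located minimum at ωB97M-V/def2-TZVP//B3LYP-D3(BJ)/def2-SVP in the gas phase.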